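Two molecules meet here, and the groups on their reacting atoms can be read straight from the drawing. The first is `Fc1cccc([C:1]([CH:9]=[C:5]=[O:6])=[O:7])c1`. Its C5 is the ketene carbon, doubly bonded to O6 and to C9; C9 carries one hydrogen and joins C1; C1 bears the acyl oxygen O7 and the phenyl ring with its fluorine. The second is `C[C:8]#[CH:4]`, whose triple bond runs between C8, which bears the methyl group, and C4, which bears a hydrogen.

The two ends of the reacting chain in the first molecule are C5 and O7, with C9 and C1 between them. Each end must take one alkyne carbon, and the alkyne can offer its carbons in two ways. On the substituted carbon at ketene carbon path, the new bonds are O7-C4 and C5-C8, which gives `C[c:8]1[c:5](=[O:6])[cH:9][c:1](-c2cccc(F)c2)[o:7][cH:4]1`. On the substituted carbon at acyl oxygen path, the new bonds are O7-C8 and C5-C4, which gives `C[c:8]1[o:7][c:1](-c2cccc(F)c2)[cH:9][c:5](=[O:6])[cH:4]1`. Each product is a six-membered ring with one oxygen in it. In the one drawn first the methyl group stands next to the ring carbonyl carbon, and in the other it stands next to the ring oxygen. In both, C1-C9 gains double-bond character, while O7-C1 and C9-C5 drop to a single bond and C4-C8 drops from a triple to a double bond.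

From these structures the forecaster reasoned that C5 would be strongly electrophilic, and that O7 would be the nucleophilic end of the chain. It reasoned that C4 would be the nucleophilic site of the alkyne, and that C8 would best carry positive charge. The forecaster argued that these polarities would match with C4 bonding to C5 and C8 bonding to O7, and that the other pairing would be mismatched at both ends. The forecaster expected that the substituted carbon at acyl oxygen path would have the lower barrier. It reasoned that a methyl group would be only a modest donor, and that this would keep the gap between the paths within bounds.

Energies enter here, and barriers are counted from the separated molecules; unless something else is named they are given in electronic energy, in the gas phase, at ωB97M-V/def2-TZVP//B3LYP-D3(BJ)/def2-SVP. On the direction of the gap, the blind forecast that the substituted carbon at acyl oxygen path would have the lower barrier holds: the barrier in electronic energy above the separated molecules at ωB97M-V/def2-TZVP//B3LYP-D3(BJ)/def2-SVP in the gas phase on the substituted carbon at acyl oxygen path, 19.4 kcal/mol, is lower than that on the substituted carbon at ketene carbon path, 24.6 kcal/mol. The blind forecast of 3.0 kcal/mol for the gap by which the substituted carbon at acyl oxygen path would lie below the other, both barriers taken in electronic energy above the separated molecules at ωB97M-V/def2-TZVP//B3LYP-D3(BJ)/def2-SVP in the gas phase, came out 2.2 kcal/mol too small.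

These barriers belong to two transition states, and each can be followed through the bonds that form. Take the pairing of C8 with C5: the optimised structure has lengths of 2.19 Å for O7-C4 and 2.10 Å for C5-C8 at the transition state of the substituted carbon at ketene carbon path. The pairing of C8 with O7 gives a structure with lengths of 2.35 Å for O7-C8 and 1.97 Å for C5-C4 at the transition state of the substituted carbon at acyl oxygen path. With both saddle points in view, the barrier in electronic energy above the separated molecules at ωB97M-V/def2-TZVP//B3LYP-D3(BJ)/def2-SVP in the gas phase of the substituted carbon at acyl oxygen path lies 5.2 kcal/mol below that of the substituted carbon at ketene carbon path. The substituted carbon at acyl oxygen path is favoured over the substituted carbon at ketene carbon path, of the paths computed.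

What sets the two structures apart? How far the forming bonds have come needs a measure, and by bond order is meant the Wiberg bond order in the IAO basis, at B3LYP-D3(BJ)/def2-SVP. The mean share of their change in bond order that the two forming bonds have made at the transition state of the substituted carbon at ketene carbon path, 24%, and that at the transition state of the substituted carbon at acyl oxygen path, 24%, are about the same. The next question concerns the balance between the two forming bonds in each structure. The synchronicity at the transition state of the substituted carbon at acyl oxygen path, 0.44, is smaller than that at the transition state of the substituted carbon at ketene carbon path, 0.70. For the pairing of C8 with O7, at the transition state of the substituted carbon at acyl oxygen path, O7-C8 is less advanced than C5-C4. As to the place of the saddle points along the reaction, the transition state is early in both paths.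

Beyond the saddle points lie the two products, and the reaction energy in electronic energy between the separate, relaxed molecules of the two sides at ωB97M-V/def2-TZVP//B3LYP-D3(BJ)/def2-SVP in the gas phase on the substituted carbon at acyl oxygen path, -57.7 kcal/mol, is lower than that on the substituted carbon at ketene carbon path, -55.7 kcal/mol. Last comes a second pair of barriers: the barrier in electronic energy above the separated molecules at B3LYP-D3(BJ)/def2-SVP in the gas phase on the substituted carbon at acyl oxygen path, 11.9 kcal/mol, is lower than that on the substituted carbon at ketene carbon path, 16.3 kcal/mol.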